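`CCC[N-:2]/[N+:6](C)=[N:5]/C.Cl[C:7]#[CH:1]>>CCC[N:2]1[N:6](C)[N:5](C)[CH:1]=[C:7]1Cl`

`C/[N:5]=[N+:6](\C)[N-:2]C(=O)C(F)(F)F.Cl[C:7]#[CH:1]>>C[N:5]1[N:6](C)[N:2](C(=O)C(F)(F)F)[C:7](Cl)=[CH:1]1`

Read from left to right, both reactions drawn here are of one class: each is a 1,3-dipolar cycloaddition of an azimine to an alkyne.

The propyl member and the trifluoroacetyl member share one alkyne and one azimine core. The alkyne carries chlorine on C7 and hydrogen on C1. The azimine core is a chain of three nitrogens, N2, N6 and N5. N6 bears a methyl group and a formal positive charge, N5 bears a methyl group and is drawn double-bonded to N6, and the terminal N2 bears a formal negative charge. In both members two bonds form, N5-C1 and N2-C7, and these close a ring of five atoms. N5-N6 drops to a single bond, and C1-C7, a triple bond in the alkyne, is a double bond in the product. As drawn, no bond breaks. The one group that differs stands on N2: a propyl group in the propyl member, and in the trifluoroacetyl member a trifluoroacetyl group, attached through its carbonyl carbon. It sits directly on a reacting atom, one that takes on the new bond to C7. Each product is a neutral ring of three adjacent nitrogens and two carbons, with methyl groups on N5 and N6, chlorine on C7, hydrogen on C1 and the varied group on N2.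

Every barrier below is an electronic energy at B3LYP-D3(BJ)/def2-SVP; both media use one set of geometries, optimised in the gas phase; a barrier means, for both members, the height above the separated molecules; which barrier is the lower is said only for gaps over 1.0 kcal/mol.

In the gas phase, the propyl member has a barrier of 13.3 kcal/mol and the trifluoroacetyl member one of 8.3 kcal/mol; the trifluoroacetyl member's is the lower by 5.0 kcal/mol.

The propyl member comes to a barrier of 14.4 kcal/mol in a conductor-like polarizable continuum model of toluene, the trifluoroacetyl member to one of 10.6 kcal/mol; between the two lies a gap of 3.8 kcal/mol, the trifluoroacetyl member being the lower.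

With the change of medium the propyl member's barrier moves by +1.1 kcal/mol and the trifluoroacetyl member's by +2.3 kcal/mol; the trifluoroacetyl member's barrier less the propyl member's makes a gap of -5.0 kcal/mol before the change and of -3.8 kcal/mol after, a move of 1.2 kcal/mol.

Among 532 counted pairs that 359 reactions of the class form, the median size of a barrier's move is 2.0 kcal/mol, that of a gap's move 0.6 kcal/mol; 1.2 kcal/mol or less is the move of eight gaps in ten; the order that is called in the gas phase, in 355 pairs, stands in the conductor-like model of toluene in 325, is turned round in 2 and is too close to call in 28; this pair is one of those counted.

With a further pair of the class in view, the estimate of the gap in the conductor-like model of toluene is the gap in the gas phase, to within 1.2 kcal/mol in eight cases of ten; a single barrier is another matter: its median move, 2.0 kcal/mol, is at least twice the gap's, 0.6 kcal/mol; how true the continuum model is lies outside these numbers.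

With 1.2 kcal/mol, the move of this pair's gap lies within the allowance of 1.2 kcal/mol; and the order stands: the lower barrier is the trifluoroacetyl member's in the gas phase and in the conductor-like model of toluene.

How often such an estimate holds was counted on some computed cases of the class; for further cases it may hold less often.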